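You asked me which bonds change as this copper hydride turns into a copper alkyl, so let us take the drawing one part at a time. Here is the step: `[CuH:3]<-1(<-[C]2N(CCN2c2c(C)cc(cc2C)C)c2c(C)cc(cc2C)C)<-[CH:2](CNc2nc(nc3c2cccc3)NCc2ccccn2)=[CH2:1]1>>[Cu:3]([CH2:1][CH2:2]CNc1c2ccccc2nc(n1)NCc1ncccc1)<-[C]1N(c2c(cc(C)cc2C)C)CCN1c1c(C)cc(C)cc1C`

In the drawing C2-H3 forms, and Cu3-H3 and Cu3-C2 break. Those are the atoms to watch, and H3 is the one that travels. The step is the shift of a hydride from copper to the inner carbon of a bound alkene.

Now read what sits on the metal. The ligands on Cu3 at the start include a dimesityl imidazolidinylidene carbene. Cu3 also carries H3 and holds the alkene C1-C2 side-on. C2 bears a side chain that ends in a fused pair of six-membered rings with two ring nitrogens, and that pair carries an amino group with a pyridyl ring at its far end. At the finish, Cu3 is bonded to C1 and to the carbene carbon, and the side chain has come along unchanged.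

The drawing leaves some questions open. Which carbon ends up on copper? The direction of addition was set by the drawing and not chosen by the calculation, and the direction that puts Cu3 on C2 is not part of this account. Could H3 go to another group instead? Whether the hydride would take another group of the molecule first was not examined. What about the neighbouring steps? Only this one step of the cycle was computed. Which spin state applies? All three points were treated as singlets.

With those settled, we can turn to the numbers. A neural network potential named OrbMol v2 supplied both energies and geometries; the potential was trained to reproduce ωB97M-V/def2-TZVPD, and a small network, taught at that level on copper hydride insertions that leave copper on the inner carbon and on like steps at other metals, but on none that leave copper on the end carbon, corrected both geometries and energies.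

Follow the shape along the path. Cu3-H3 is 1.57 Å at the outset and 1.62 Å at the top. Cu3-C2 is 2.03 Å at the outset and 2.02 Å at the top. C2-C1 is 1.38 Å at the outset and 1.44 Å at the top. At the top C2-H3 comes to 1.58 Å. Bond lengths at the end are not given, as too few were checked.

Last come the energies. Gas-phase electronic energy is meant, counted from the first minimum.

The path passes through a saddle point 15.1 kcal/mol above the start.

A single starting conformer stands behind the barrier.

The step ends 25.8 kcal/mol below its start. Electronic energies include no zero-point energy, and a hydrogen moves in this step.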